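`CC[N+:9](=[CH2:4])[O-:1].C[C:2]([N+](=O)[O-])=[CH2:6]>>CC[N:9]1[CH2:4][CH2:6][C@:2](C)([N+](=O)[O-])[O:1]1`

`COC(=O)C[N+:9](=[CH2:4])[O-:1].C[C:2]([N+](=O)[O-])=[CH2:6]>>COC(=O)C[N:9]1[CH2:4][CH2:6][C@:2](C)([N+](=O)[O-])[O:1]1`

Taken from left to right as drawn, the one reaction is a 1,3-dipolar cycloaddition of a nitrone to an alkene and so is the other.

The single change between the two reactions is the group on N9: an ethyl group in the ethyl member, a (methoxycarbonyl)methyl group in the (methoxycarbonyl)methyl member. The left-hand side of each member holds two separate molecules. One is the nitrone, in which N9 bears a formal positive charge and a double bond to the methylene carbon C4, and O1, singly bonded to N9, bears a formal negative charge. The other is an alkene, the same in both members, whose methylene carbon C6 is double-bonded to C2, the carbon that carries a methyl group and a nitro group. The right-hand side of each member is one molecule with a saturated five-membered ring, running N9, C4, C6, C2, O1 and back to N9. Two bonds form in both members: C4-C6 and O1-C2. C4-N9 drops to a single bond, C6-C2 drops to a single bond, and the formal charges on N9 and O1 are gone. The varied group stands on N9 on each side: on an atom whose bond to C4 changes, and next to C4 and O1, which each carry a new bond. In the (methoxycarbonyl)methyl member, one methylene carbon stands between N9 and the ester group.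

The structures of reactants and products were optimised once, at B3LYP-D3(BJ)/def2-SVP, and both levels use them; gas phase and electronic energy are common to the four reaction energies; one definition serves both members: right-hand side less left-hand side, taken between the separate, relaxed molecules of the two sides; reaction energies are ranked with their signs, the more negative being the lower, and not ranked at 1.0 kcal/mol or less apart.

Taken at B3LYP/def2-SVP, the reaction energy is -29.5 kcal/mol in the ethyl member's case and -31.9 kcal/mol in the (methoxycarbonyl)methyl member's: a difference of 2.4 kcal/mol, and the (methoxycarbonyl)methyl member lies lower.

The ethyl member has a reaction energy of -36.0 kcal/mol at B3LYP-D3(BJ)/def2-SVP, the (methoxycarbonyl)methyl member one of -40.9 kcal/mol: a difference of 4.9 kcal/mol, and the (methoxycarbonyl)methyl member lies lower.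

The difference, the (methoxycarbonyl)methyl member's reaction energy less the ethyl member's, is itself a reaction energy: that of a formal exchange, the (methoxycarbonyl)methyl member's reaction run forwards and the ethyl member's run backwards.

The step from B3LYP/def2-SVP to B3LYP-D3(BJ)/def2-SVP changes the reaction energy of the ethyl member by -6.5 kcal/mol and that of the (methoxycarbonyl)methyl member by -9.0 kcal/mol; that takes the difference from -2.4 kcal/mol to -4.9 kcal/mol: a change of 2.5 kcal/mol.

From 353 reactions of this class 286 pairs were formed and counted: the median shift of a reaction energy is 6.9 kcal/mol in size, the median change of a difference 0.7 kcal/mol; eight in ten differences change by 1.4 kcal/mol or less; a lower member is named at B3LYP/def2-SVP in 188 pairs; at B3LYP-D3(BJ)/def2-SVP that member stays lower in 165, gives way in 2, and the call is too close in 21; this pair was itself counted.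

If a further pair from the class is to be judged, the difference at B3LYP/def2-SVP is kept as the estimate at B3LYP-D3(BJ)/def2-SVP, with 1.4 kcal/mol either way covering eight cases out of ten; the lower member stays the lower in 165 of 188 pairs that can be ranked; one reaction energy alone shifts by 6.9 kcal/mol in the median, at least double the 0.7 kcal/mol of a difference; whether either level is right in itself, these counts do not say.

For this pair the rule is off by 2.5 kcal/mol, a miss outside the 1.4 kcal/mol that covers eight pairs in ten; at B3LYP/def2-SVP as at B3LYP-D3(BJ)/def2-SVP, the lower reaction energy belongs to the (methoxycarbonyl)methyl member.

How often such an estimate holds was counted on some computed cases of the class; for further cases it may hold less often.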